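Three bonds concern us in `CC(=O)OCC[C:3]#[CH:4].C[S:7][OH:6]>>CC(=O)OCC[C:3](=[CH2:4])[S@:7](C)=[O:6]`: C4-H6 and C3-S7 form, and O6-H6 breaks. As drawn, from left to right, this step is a syn addition of a sulfenic acid to an alkyne over five centres, giving the vinyl sulfoxide. Partner A is `[CH:4]#[C:3]CCOC(C)=O`, which bears C3 and C4, and partner B is `C[S:7][OH:6]`, which bears H6, O6 and S7.

Let us read the board. C3 and C4 share a triple bond on the left and a double bond on the right, while O6-S7 goes from a single bond to a double bond. C3 carries the two-carbon chain that ends in the ester group, and C4 carries one hydrogen of its own. In the other molecule, S7 bears a methyl group and O6, and O6 bears H6. H6 has to travel from O6 to C4, and S7 has to attach to C3, the carbon with the chain.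

Several questions stand open. Does anything sit between the two ends of the path, or do all three bonds change in a single passage? Does H6 leave O6 at the pace at which it arrives on C4? How far has each bond come at the saddle point, and which partner gives up electrons?

We begin with the path itself: the path runs in one stage. H6 sits on O6 with O6-H6 measuring 0.97 Å at the reactant end of the path, and the saddle point shows 1.46 Å for C4-H6 and 2.36 Å for C3-S7 and 1.15 Å for O6-H6 at the transition state.

To say how far each bond has come, we need a scale: the bond orders are of Wiberg's kind, in the IAO basis and the charges are IAO charges, at B3LYP-D3(BJ)/def2-SVP. The bond order of C4-H6 at the transition state, 0.36, and that of C3-S7, 0.38, are about the same. Counting from one end of the path to the other, C4-H6 has made 37% of its change in bond order at the transition state, C3-S7 has made 46% of its change in bond order and O6-H6 has made 38% of its change in bond order. The three forming and breaking bonds have made 40% of their change in bond order on average, and the transition state is central. As for H6, along the path O6-H6 and C4-H6 change together, and at the transition state, O6-H6 and C4-H6 are about equally far along.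

Which partner gives electrons in this structure? Partner B has given up 0.17 e of charge at the transition state, and partner A has taken up 0.17 e of charge at the transition state.

Now we turn to the energy. Unless something else is named, an energy here is an electronic energy at ωB97M-V/def2-TZVP on geometries from B3LYP-D3(BJ)/def2-SVP in the gas phase and a barrier is counted from the complex of the two partners. How high is the climb to this structure? The calculation gives a barrier of 19.7 kcal/mol at ωB97M-V/def2-TZVP//B3LYP-D3(BJ)/def2-SVP in the gas phase, in electronic energy, above the complex of the two partners.

What does it cost to bend each partner into shape? The electronic distortion energy of partner A at B3LYP-D3(BJ)/def2-SVP in the gas phase, 19.1 kcal/mol, is larger than that of partner B, 18.0 kcal/mol. Set against that stands an electronic interaction energy of -30.1 kcal/mol between the two distorted partners at the transition state at B3LYP-D3(BJ)/def2-SVP in the gas phase.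

Where does the step end, with S7 on C3 and the former H6 on C4? Beyond the saddle point, the profile gives a reaction energy of -23.2 kcal/mol at ωB97M-V/def2-TZVP//B3LYP-D3(BJ)/def2-SVP in the gas phase, in electronic energy, between the minima at the two ends of the path.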